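Here on the board are two six-membered lactones, `COC(=O)c1ccc(C2=C(Cl)COC(=O)C2)cc1` and `C[Si](C)(C)C1=C(Cl)COC(=O)C1`. Both lose carbon dioxide, as we can write for the first of them: `COC(=O)c1ccc([C:1]2=[C:2](Cl)[CH2:7][O:4][C:5](=O)[CH2:6]2)cc1>>COC(=O)c1ccc([C:1]([C:2](Cl)=[CH2:7])=[CH2:6])cc1.O=[C:5]=[O:4]`. C6-C5 and C7-O4 break in this step. C6-C1, C2-C7 and C5-O4 rise to double bonds, and C1-C2 drops to a single bond. C1 carries the varied group: the 4-(methoxycarbonyl)phenyl group in one member, the trimethylsilyl group in the other. Chlorine sits on C2 in both. The varied group keeps all its own bonds, and it stands on C1, an atom next to C6, which loses a bond.

What did the structures alone suggest? The forecaster pictured positive character spread over C7, C2 and C1 in the transition state. It reasoned that a group on C1 able to take up that charge would bring the barrier down. The forecaster expected the aryl ring to spread that charge even with its para ester. It thought that silicon on C1 would be neutral at best. The forecaster expected the 4-(methoxycarbonyl)phenyl member to have the lower barrier. It also guessed a figure for the gap, and it reasoned that the para ester would blunt part of the aryl benefit.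

Unless something else is named, an energy here is an electronic energy at ωB97M-V/def2-TZVP on geometries from B3LYP-D3(BJ)/def2-SVP in the gas phase, and a barrier is counted from the reactant at its lowest located minimum. The blind forecast that the 4-(methoxycarbonyl)phenyl member would have the lower barrier holds: the barrier in electronic energy above the reactant at its lowest located minimum at ωB97M-V/def2-TZVP//B3LYP-D3(BJ)/def2-SVP in the gas phase for the trimethylsilyl member, 47.1 kcal/mol, is higher than that for the 4-(methoxycarbonyl)phenyl member, 45.8 kcal/mol. On the size of the gap, the blind forecast of 2.0 kcal/mol for the gap by which the 4-(methoxycarbonyl)phenyl member would lie below the other, both barriers taken in electronic energy above the reactant at its lowest located minimum at ωB97M-V/def2-TZVP//B3LYP-D3(BJ)/def2-SVP in the gas phase, came out 0.7 kcal/mol too large, which counts as a hit. Set side by side, the barrier in electronic energy above the reactant at its lowest located minimum at ωB97M-V/def2-TZVP//B3LYP-D3(BJ)/def2-SVP in the gas phase of the trimethylsilyl member lies 1.3 kcal/mol above that of the 4-(methoxycarbonyl)phenyl member.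

Now we look at the two saddle points. The group stands on C1, and C1 is bonded to C6. The bond to ask about next is C6-C5. The optimised structures have lengths of 1.73 Å for C6-C5 and 2.22 Å for C7-O4 at the transition state of the 4-(methoxycarbonyl)phenyl member, and lengths of 1.75 Å for C6-C5 and 2.18 Å for C7-O4 at the transition state of the trimethylsilyl member. Now the carbon-oxygen bond: C7-O4 at the transition state of the 4-(methoxycarbonyl)phenyl member, 2.22 Å, is longer than that bond at the transition state of the trimethylsilyl member, 2.18 Å.

For the progress of each bond, by bond order is meant the Wiberg bond order in the IAO basis, at B3LYP-D3(BJ)/def2-SVP. At the transition state of the 4-(methoxycarbonyl)phenyl member, C7-O4 is further along than C6-C5, and at the transition state of the trimethylsilyl member, C6-C5 is less advanced than C7-O4. Comparing the members, the two members are about the same in the C6-C5 distance, the share of its change in bond order that C6-C5 has made and the share of its change in bond order that C7-O4 has made, all at the transition state. As for the place of the saddle point along the path, the transition state is central in both members.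

At the end of the step stand carbon dioxide and a chlorinated diene, and there the reaction energy in electronic energy between the separate, relaxed molecules of the two sides at ωB97M-V/def2-TZVP//B3LYP-D3(BJ)/def2-SVP in the gas phase for the trimethylsilyl member, 3.2 kcal/mol, is higher than that for the 4-(methoxycarbonyl)phenyl member, 1.3 kcal/mol. We close on the barriers from the geometry calculations themselves: the barrier in electronic energy above the reactant at its lowest located minimum at B3LYP-D3(BJ)/def2-SVP in the gas phase for the 4-(methoxycarbonyl)phenyl member, 39.7 kcal/mol, is lower than that for the trimethylsilyl member, 41.3 kcal/mol.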